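In `C/[CH:4]=[CH:1]/[CH2:6][SiH2:9]c1ccc(C(F)(F)F)cc1>>C[C@H:4]([CH:1]=[CH2:6])[SiH2:9]c1ccc(C(F)(F)F)cc1`, the bond to make is Si9-C4 and the bond to break is Si9-C6. That is one bond formed and one broken, and silicon stays in the molecule throughout: it leaves C6 and lands on C4, the carbon at the other end of the three-carbon chain.

Read the left side from the methyl group. C4 carries that methyl group and is double-bonded to C1, C1 is joined to the methylene carbon C6, and C6 holds the silicon. The silicon in turn carries two hydrogens and an aryl ring, and that ring has a trifluoromethyl group para to the silicon. The double bond is drawn trans.

Now read the right side. The silicon sits on C4, and C4 holds the methyl group, one hydrogen, the silicon and C1. Those are four different groups, so C4 is a stereocentre in the product, drawn as a single configuration, while no atom of the reactant is one. C1 and C6 make up a terminal vinyl group, with C6 as a methylene end.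

The double bond has to change place for this to work. C1-C4 drops to a single bond. C6-C1 rises to a double bond. As drawn, C1 has no bond to silicon on either side. The methyl group, the two hydrogens on silicon, the aryl ring and the trifluoromethyl group ride along with none of their bonds changing. Reactant and product are isomers: the same atoms, connected differently. A synthetic chemist sees one group walking along an allyl unit, from a methylene carbon to a carbon that bears a methyl group. How high is the barrier for that walk?

Energies are electronic, at B3LYP-D3(BJ)/def2-SVP; the barrier is counted from the minimum at the reactant end of the path; each number in a solvent rests on single points at the gas-phase geometries and is set against the gas phase; 0.5 kcal/mol or less counts as about the same. The calculation gives this silicon migration a barrier of 48.1 kcal/mol in the gas phase. In the conductor-like model acetonitrile lowers the barrier by 0.3 kcal/mol and toluene lowers it by 0.1 kcal/mol: both count as about the same as in the gas phase. In SMD acetonitrile lowers the barrier by 0.1 kcal/mol and toluene raises it by 0.2 kcal/mol: both count as about the same as in the gas phase. The conductor-like model and SMD lie within 0.5 kcal/mol of each other in the barrier, for each solvent. Charges are IAO charges. The labelled atoms are the silicon Si9 and the three chain carbons C6, C1 and C4: Si9-C4 forms, Si9-C6 breaks, C6-C1 rises to a double bond and C1-C4 drops to a single bond. At the transition state the labelled atoms bear 0.16 e more charge, signs aside, than at the reactant end of the path. Of every 100 steps computed alike whose labelled atoms bear over 0.10 e more charge, signs aside, at the transition state, acetonitrile in the conductor-like model lowers the barrier in 62, leaves it about the same in 21 and raises it in 17: this step is one of the 21 with about the same barrier; in SMD acetonitrile leaves this step's barrier about the same.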